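On seeing `[Br-]` set against `COCBr`, the forecaster thought of an identity substitution at a saturated carbon, with the entering ion of the same kind as the departing one. The drawn reaction, `[Br-:2].CO[CH2:1][Br:6]>>CO[CH2:1][Br:2].[Br-:6]`, has Br2-C1 as the new bond, while C1-Br6 breaks. The forecaster reasoned that the two sides are the same species with exchanged labels, and it reasoned that the saddle point should therefore sit at the midpoint of the exchange, with equal distances from carbon to either bromine. A central transition state was what it expected.

The forecaster argued that the methoxy group on C1 would decide the rest. An oxygen lone pair next to the reacting carbon should, in the forecaster's view, donate into the emptying orbital at C1 as the carbon flattens. The forecaster inferred that the carbon would then need less covalent support from the two halides, so that both bromines should stand further out than in a plain methyl case. It reasoned that the same donation should stabilise the saddle point more than the tetrahedral starting molecule, so that the barrier would come out below that of a simple primary bromide. The forecaster assumed that the continuum would largely remove the well of the ion and the dipole. It thought that the small substituent should not hamper approach from the side opposite to Br6.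

For what follows the two reacting species need names: partner A is `[Br-]`, which bears Br2, and partner B is `COCBr`, which bears C1 and Br6. The geometry comes before any energy. At the start of the path the optimised structure has a C1-Br6 distance of 2.08 Å at the reactant end of the path. At the saddle point the entering bromide stands at a Br2-C1 distance of 2.79 Å at the transition state. On this length, the forecast of 2.55 Å for Br2-C1 is 0.24 Å shorter than the calculated value. The departing bromine is found at a C1-Br6 distance of 2.79 Å. The forecast of 2.55 Å for C1-Br6 is 0.24 Å shorter than the calculated value.

How far each bond has changed calls for a definition: by bond order is meant the Wiberg bond order in the IAO basis, by charge the IAO charge, at B3LYP-D3(BJ)/ma-def2-SVP (with p functions on hydrogen). The saddle point shows a Br2-C1 bond order of 0.24 at the transition state and a C1-Br6 bond order of 0.25. Counted as progress, Br2-C1 has covered 28% of the way to its product bond order, and C1-Br6 has covered 72% of the way to its product bond order. In the calculation, on average the two forming and breaking bonds stand at 50% of their change in bond order. As to where the saddle point lies along the exchange, the blind forecast that the transition state would be central holds: the saddle point is central.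

The charges can be followed atom by atom. The path begins from Br2 with a charge of -0.97 e at the reactant end of the path and Br6 with a charge of -0.26 e. The saddle point carries Br2 with a charge of -0.80 e at the transition state and Br6 with a charge of -0.80 e. Between the two species, partner A has given up 0.20 e of charge at the transition state.

The energies need a convention: unless something else is named, an energy here is an electronic energy at ωB97M-V/def2-TZVP on geometries from B3LYP-D3(BJ)/ma-def2-SVP (with p functions on hydrogen) in a conductor-like polarizable continuum model of acetonitrile, and a barrier is counted from the separated molecules; the geometries were optimised in that medium too. The exchange has a reaction energy in electronic energy between the separate, relaxed molecules of the two sides at ωB97M-V/def2-TZVP//B3LYP-D3(BJ)/ma-def2-SVP (with p functions on hydrogen) in a conductor-like polarizable continuum model of acetonitrile that comes to 0.0 kcal/mol. The climb can be divided between the two species at the level of the geometries: the 0.0 kcal/mol of electronic energy to distort partner A, the 11.8 kcal/mol of electronic energy to distort partner B and the electronic interaction energy of -7.5 kcal/mol between them add up to the barrier of 4.3 kcal/mol in electronic energy above the separated molecules at B3LYP-D3(BJ)/ma-def2-SVP (with p functions on hydrogen) in a conductor-like polarizable continuum model of acetonitrile. The medium enters as well, and going from the gas phase to a conductor-like polarizable continuum model of acetonitrile at B3LYP-D3(BJ)/ma-def2-SVP (with p functions on hydrogen), both on the geometries optimised in a conductor-like polarizable continuum model of acetonitrile, in electronic energy, raises the barrier, counted from the separated molecules, by 12.8 kcal/mol. What the calculation shows across functionals is one set of structures with several energies; keeping the structures of the saddle point and of the minima on both sides as B3LYP-D3(BJ)/ma-def2-SVP (with p functions on hydrogen) gave them, the barrier in electronic energy above the separated molecules in a conductor-like polarizable continuum model of acetonitrile is 4.3 kcal/mol at B3LYP-D3(BJ)/ma-def2-SVP (with p functions on hydrogen), 3.6 kcal/mol at B3LYP-D3(BJ)/def2-TZVP, 6.8 kcal/mol at M06-2X/def2-TZVP, 6.7 kcal/mol at PBE0-D3(BJ)/def2-TZVP and 6.2 kcal/mol at ωB97M-V/def2-TZVP. Regarding the height of the climb, the blind forecast of 10.0 kcal/mol for the barrier in electronic energy above the separated molecules at ωB97M-V/def2-TZVP//B3LYP-D3(BJ)/ma-def2-SVP (with p functions on hydrogen) in a conductor-like polarizable continuum model of acetonitrile lies 3.8 kcal/mol over the calculated value.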